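A: Begin with what the forecaster could see. It had the drawn structures, the list of bonds that change, the method and the medium. It had no energy, no length and no charge from the calculation.

B: And the structures themselves?

A: The reactant is `C=[CH:2][O:8][CH2:5][O:9]N`. A vinyl carbon, C2, hangs on the ether oxygen O8. O8 is joined to the methylene carbon C5, and C5 carries O9, the oxygen that bears the amino group. The products are `C=O` and `C=CON`.

B: So which bonds must move?

A: C2-O9 forms. C2-O8 breaks, and C5-O9 breaks. C5-O8 rises to a double bond. The reacting atoms C2, O8, C5 and O9 make a ring of four atoms at the transition state.

B: What did the forecaster make of that ring?

A: The forecaster pictured C2 bridged between the two oxygens at once. It reasoned that overlap through so small a ring should be poor, and that the shift should therefore be costly.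

B: Did it see anything that would ease the cost?

A: The forecaster argued that the vinyl pi system could spread partial charge as the ether bond loosens. It thought that the oxygen lone pairs would support the growing carbonyl group at C5. It also reasoned that the nitrogen on O9 should weaken the bond from C5 and help the carbonyl fragment to leave. From these points the forecaster settled on its expected barrier.

B: And the geometry?

A: The forecaster expected bond making and bond breaking at C2 to be roughly balanced. It guessed that the forming bond would be somewhat the longer of the two. It reasoned that the changes should be about midway and the carbonyl group only partly developed, so it expected a central transition state.

B: Now the calculation. What does the saddle point look like?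

A: The calculation gives a saddle point with C2-O9 at 1.68 Å and C2-O8 at 1.84 Å and C5-O9 at 1.57 Å at the transition state. The guess that the forming bond would be the longer of the two at C2 does not hold. For reference, the breaking ether bond starts from a C2-O8 distance of 1.36 Å at the reactant end of the path, and the other breaking bond from a C5-O9 distance of 1.39 Å.

B: Which motion carries the system over the top?

A: The calculation gives a single imaginary frequency of 625i cm-1. In that motion C2-O8 makes up 47% of the stretching of the three forming and breaking bonds in the imaginary mode, and C2-O9 makes up 35% of the stretching of the three forming and breaking bonds in the imaginary mode.

B: How far have the bonds changed? Fix the terms before you answer.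

A: A convention, said once: by bond order is meant the Wiberg bond order in the IAO basis, by charge the IAO charge, at B3LYP-D3(BJ)/def2-SVP. By the calculation, C2-O9 has covered 55% of the way to its product bond order at the transition state, and C2-O8 has covered 58% of the way to its product bond order. For the third bond, C5-O9 has covered 30% of the way to its product bond order.

B: And the two bonds at C2 against each other?

A: The calculation finds that C2-O8 and C2-O9 are about equally far along at the transition state. On the whole ring, on average the three forming and breaking bonds stand at 48% of their change in bond order at the transition state, and the calculation gives a synchronicity of 0.82 at the transition state.

B: Does charge build up anywhere?

A: On the oxygens the calculation gives O8 with a charge of -0.34 e at the reactant end of the path and O9 with a charge of -0.32 e. At the saddle point it gives O8 with a charge of -0.50 e at the transition state and O9 with a charge of -0.18 e.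

B: Then the energies. Under which convention?

A: This one: unless something else is named, an energy here is an electronic energy at ωB97M-V/def2-TZVP on geometries from B3LYP-D3(BJ)/def2-SVP in the gas phase, and a barrier is counted from the minimum at the reactant end of the path. The calculation gives a barrier of 71.4 kcal/mol in electronic energy above the minimum at the reactant end of the path at ωB97M-V/def2-TZVP//B3LYP-D3(BJ)/def2-SVP in the gas phase.

B: And the balance between the two ends?

A: The calculation gives a reaction energy of 15.4 kcal/mol in electronic energy between the minima at the two ends of the path at ωB97M-V/def2-TZVP//B3LYP-D3(BJ)/def2-SVP in the gas phase.

B: Go through the guesses one by one. The height?

A: On the height, the blind forecast of 52.0 kcal/mol for the barrier in electronic energy above the minimum at the reactant end of the path at ωB97M-V/def2-TZVP//B3LYP-D3(BJ)/def2-SVP in the gas phase came out 19.4 kcal/mol too low.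

B: The new bond at C2?

A: There the blind forecast of 2.02 Å for C2-O9 at the transition state came out 0.34 Å too long.

B: The old bond at C2?

A: There the forecast of 1.92 Å for C2-O8 came out 0.08 Å too long, which counts as a hit.

B: And the place of the saddle point on the path?

A: On that point, the blind forecast that the transition state would be central holds: the transition state is central.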